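`CCOC(=O)C[C@:7]1([O:1]CC)[N:2]=[N:8]1`

The reactant holds a three-membered ring of one carbon and two nitrogens. The carbon is C7, and the nitrogens are N2 and N8, joined to each other by a double bond. Neither nitrogen carries any other group. Outside the ring, C7 bears an ethoxy group through O1 and a methylene carbon, and that methylene carbon leads on to an ethyl ester. In the reactant C7 has four neighbours: O1, N2, N8 and the methylene carbon. With labels, the step runs `CCOC(=O)C[C@:7]1([O:1]CC)[N:2]=[N:8]1>>CCOC(=O)C[C:7][O:1]CC.[N:2]#[N:8]`.

The step drawn here, read from left to right, is a loss of dinitrogen from a diazirine to a carbene.

Which bonds have to go? C7-N2 and C7-N8 break, and N2 and N8 leave as `[N:2]#[N:8]`. The N2-N8 bond is drawn double in the ring and triple in that molecule. C7 ends up in `CC[O:1][C:7]CC(=O)OCC` with two neighbours, O1 and the methylene carbon.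

That much can be read from the drawing. Three questions stay open. How high is the saddle point between these two ends? How does that number move when the structures stay fixed and the level of theory changes? And where does the step end in energy?

Take the height. One saddle point can be quoted as several numbers, all correct, and each of them needs its terms named. Here, energies are given in electronic energy at ωB97M-V/def2-TZVP//B3LYP-D3(BJ)/def2-SVP in the gas phase, unless something else is named, and a barrier is counted from the reactant at its lowest located minimum. The calculation gives the step a 30.4 kcal/mol barrier above the reactant at its lowest located minimum, in electronic energy at ωB97M-V/def2-TZVP//B3LYP-D3(BJ)/def2-SVP in the gas phase.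

What happens to this number at other levels? The next comparison keeps every structure as it is and changes the energy method alone. Side by side, with the saddle point and the minima on both sides kept as optimised at B3LYP-D3(BJ)/def2-SVP, the barrier in electronic energy above the reactant at its lowest located minimum in the gas phase comes to 27.0 kcal/mol at B3LYP-D3(BJ)/def2-SVP, 33.0 kcal/mol at M06-2X/6-311+G(d,p), 32.3 kcal/mol at M06-2X/def2-TZVP, 33.4 kcal/mol at PBE0-D3(BJ)/def2-SVP and 30.4 kcal/mol at ωB97M-V/def2-TZVP.

How does each of these stand against the level that produced the geometries, B3LYP-D3(BJ)/def2-SVP? Taking the levels one at a time, in electronic energy in the gas phase, the change from B3LYP-D3(BJ)/def2-SVP to M06-2X/6-311+G(d,p)//B3LYP-D3(BJ)/def2-SVP raises the barrier, counted from the reactant at its lowest located minimum, by 6.0 kcal/mol. Next, in electronic energy in the gas phase, the change from B3LYP-D3(BJ)/def2-SVP to M06-2X/def2-TZVP//B3LYP-D3(BJ)/def2-SVP raises the barrier, counted from the reactant at its lowest located minimum, by 5.3 kcal/mol. Finally, in electronic energy in the gas phase, the change from B3LYP-D3(BJ)/def2-SVP to PBE0-D3(BJ)/def2-SVP//B3LYP-D3(BJ)/def2-SVP raises the barrier, counted from the reactant at its lowest located minimum, by 6.4 kcal/mol.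

Where does the step lead, once the dinitrogen has gone? The step shows a -2.9 kcal/mol reaction energy between the minima at the two ends of the path, in electronic energy at ωB97M-V/def2-TZVP//B3LYP-D3(BJ)/def2-SVP in the gas phase. It also shows a 2.4 kcal/mol reaction energy between the minima at the two ends of the path, in electronic energy at B3LYP-D3(BJ)/def2-SVP in the gas phase.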